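The cyanomethyl member: `[N-:7]=[N+:3]=[O:8].C/[CH:4]=[CH:1]/CC#N>>C[C@H:4]1[N:7]=[N:3][O:8][C@@H:1]1CC#N`. The cyclobutyl member: `[N-:7]=[N+:3]=[O:8].C/[CH:4]=[CH:1]/C1CCC1>>C[C@@H:4]1[N:7]=[N:3][O:8][C@H:1]1C1CCC1`. Taken from left to right as drawn, each of the two reactions is a 1,3-dipolar cycloaddition of nitrous oxide to an alkene.

Both members have nitrous oxide on the left-hand side, with N3 as its central atom between the terminal atoms N7 and O8. In both, the partner is an alkene whose double bond joins C1 and C4, with a methyl group on C4. The right-hand side of each reaction holds one molecule, a five-membered ring of C1, C4, N7, N3 and O8. This ring has two bonds that the left-hand side lacks: O8-C1 and N7-C4. C1-C4 drops to a single bond, and O8-N3 drops to a single bond. The formal charges on N7 and N3 are gone. The one group that is changed stands on C1, an atom whose bonds change. In the cyanomethyl member, a methylene carbon bonded to C1 bears the cyano group; in the cyclobutyl member, C1 is bonded to a carbon of a four-membered ring. On the left-hand side, this group stands on an alkene carbon; on the right-hand side, it stands on the ring carbon bonded to O8 and C4.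

Both reaction energies are defined alike: the difference between the separate, relaxed molecules of the two sides, with the left-hand side subtracted; lower means more negative or less positive, and a lower member is named only where the two differ by more than 1.0 kcal/mol; at neither level is a structure relaxed again: reactants and products stand as optimised at B3LYP-D3(BJ)/def2-SVP; the reaction energies compared are electronic ones, for the gas phase. The reaction energies at B3LYP-D3(BJ)/def2-SVP are -8.5 kcal/mol (the cyanomethyl member) and -10.4 kcal/mol (the cyclobutyl member): a difference of 1.9 kcal/mol, and the cyclobutyl member lies lower. The cyanomethyl member has a reaction energy of -5.1 kcal/mol at B3LYP-D3(BJ)/def2-TZVP, the cyclobutyl member one of -6.2 kcal/mol: a difference of 1.1 kcal/mol, and the cyclobutyl member lies lower. The difference, the cyclobutyl member's reaction energy less the cyanomethyl member's, is itself a reaction energy: that of a formal exchange, the cyclobutyl member's reaction run forwards and the cyanomethyl member's run backwards. The step from B3LYP-D3(BJ)/def2-SVP to B3LYP-D3(BJ)/def2-TZVP changes the reaction energy of the cyanomethyl member by +3.4 kcal/mol and that of the cyclobutyl member by +4.2 kcal/mol; that takes the difference from -1.9 kcal/mol to -1.1 kcal/mol: a change of 0.8 kcal/mol. For this class the count runs over 245 pairs, which draw on 216 reactions: signs aside, the median is 3.9 kcal/mol for a reaction energy's shift and 0.4 kcal/mol for a difference's change, and 0.8 kcal/mol bounds the change in eight pairs out of ten; ranking is possible at B3LYP-D3(BJ)/def2-SVP for 179 pairs: at B3LYP-D3(BJ)/def2-TZVP the ranking comes out the same in 162, opposite in none, too close to call in 17; this pair was itself counted for the class. In the case of one more pair from this class, take the difference as it stands at B3LYP-D3(BJ)/def2-SVP and use that value at B3LYP-D3(BJ)/def2-TZVP: eight pairs out of ten stay within 0.8 kcal/mol; of the 179 ranked pairs the ranking survives in 162; a difference changes by 0.4 kcal/mol in the median, a reaction energy on its own shifts by 3.9 kcal/mol: at least twice as much; what is measured is the change of level, not the error of either level. For this pair the rule is off by 0.8 kcal/mol, a miss within the 0.8 kcal/mol that covers eight pairs in ten; the ranking is the same both times: the cyclobutyl member lies lower at B3LYP-D3(BJ)/def2-SVP and at B3LYP-D3(BJ)/def2-TZVP.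

How often such an estimate holds was counted on some computed cases of the class; for further cases it may hold less often.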